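`FC(F)[C:8]#[N+:9][S-:3].C[C:6](C)=[CH:5]c1ccco1>>C[C:6]1(C)[C:8](C(F)F)=[N:9][S:3][C@H:5]1c1ccco1`

`FC(F)[C:8]#[N+:9][S-:3].C[C:6](C)=[CH:5]C=O>>C[C:6]1(C)[C:8](C(F)F)=[N:9][S:3][C@H:5]1C=O`

The two reactions shown share their class: either one, taken from left to right as drawn, is a 1,3-dipolar cycloaddition of a nitrile sulfide to an alkene.

The group on C5 is the one change between the two reactions: a 2-furyl group in the 2-furyl member, a formyl group in the formyl member. On the left-hand side of each reaction stand two separate molecules. One is the same in both members: the nitrile sulfide, with a difluoromethyl group on C8, a triple bond C8-N9, a positive charge on N9 and a negative charge on S3. The other is an alkene with a double bond C6-C5, two methyl groups on C6, and on C5 a hydrogen and the group that varies. On the right-hand side of each reaction stands one molecule, which holds a new ring of five atoms and carries no formal charges. The ring runs S3, N9, C8, C6, C5 and back to S3. Two bonds form, in both members alike: C8-C6 and S3-C5. C6-C5 drops to a single bond. C8-N9 is drawn as a double bond on the right-hand side. The varied group sits directly on C5, one of the atoms whose bonds change. On the left-hand side that atom is an alkene carbon; on the right-hand side it is the ring carbon bonded to S3 and C6. The group's own atoms take no part in the bonds that change.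

Which member has the lower, that is the more negative, reaction energy is said only for differences above 1.0 kcal/mol; either member's reaction energy is a difference between the separate, relaxed molecules of the two sides: right-hand side less left-hand side; structures are not part of the comparison: reactants and products are the gas-phase ones in both media; the level B3LYP-D3(BJ)/def2-SVP and electronic energy are common to the four reaction energies.

The reaction energies in the gas phase are -48.0 kcal/mol (the 2-furyl member) and -46.3 kcal/mol (the formyl member), so that the 2-furyl member lies 1.7 kcal/mol lower.

The 2-furyl member has a reaction energy of -47.0 kcal/mol in a conductor-like polarizable continuum model of acetonitrile, the formyl member one of -44.3 kcal/mol, so that the 2-furyl member lies 2.7 kcal/mol lower.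

The difference, the formyl member's reaction energy less the 2-furyl member's, is what a formal exchange would cost or give: the formyl member's reaction forwards together with the 2-furyl member's backwards.

The 2-furyl member's reaction energy shifts by +1.0 kcal/mol between the gas phase and the conductor-like model of acetonitrile; the formyl member's shifts by +2.0 kcal/mol: the difference goes from +1.7 kcal/mol to +2.7 kcal/mol, a change of 1.0 kcal/mol.

Within the class (1,131 counted pairs from 621 reactions), the median sizes are 2.7 kcal/mol for the shift of a reaction energy and 0.8 kcal/mol for the change of a difference; in eight pairs out of ten the change stays at 1.6 kcal/mol or less; of 879 pairs with a lower member in the gas phase, that member is still the lower in the conductor-like model of acetonitrile in 811, the other one in 2, and the call is too close in 66; this pair was itself counted.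

If a further pair from the class is to be judged, estimate the difference in the conductor-like model of acetonitrile by the one in the gas phase; eight times out of ten the two lie within 1.6 kcal/mol; in 811 of the 879 ranked pairs the lower member stays the same; for a single reaction energy the median shift is 2.7 kcal/mol, two times the difference's 0.8 kcal/mol or more; the 1.6 kcal/mol reflects how the differences scatter, not how accurate the continuum model is.

This pair's own difference changes by 1.0 kcal/mol between the two settings, within the rule's 1.6 kcal/mol; and the 2-furyl member keeps the lower reaction energy from the gas phase to the conductor-like model of acetonitrile.

How often such an estimate holds was counted on some computed cases of the class; for further cases it may hold less often.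

On the same geometries the more reliable ωB97M-V/def2-TZVP gives gas-phase reaction energies of -57.8 kcal/mol for the 2-furyl member and -56.6 kcal/mol for the formyl member.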